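`N#CC[C:5]#[N+:6][N-:7][C:3]1=[C:2]([CH3:4])CCC1`

At the reactant end of the path the molecule is a five-membered carbocycle with one ring double bond, C2-C3, and the step under discussion is drawn as `N#CC[C:5]#[N+:6][N-:7][C:3]1=[C:2]([CH3:4])CCC1>>N#CC/[CH:5]=[N:6]/[N:7]=[C:3]1/CCC[C:2]1=[CH2:4]`. In the reactant, C2 bears the methyl carbon C4, and H4 is one of the three hydrogens on C4. C3 bears N7, which has the formal negative charge and is joined to N6, which has the formal positive charge. N6 is triple-bonded to C5, and C5 bears a cyanomethyl group and carries no hydrogen. The six atoms C4, C2, C3, N7, N6 and C5 form a chain, with the methyl group at one end and the nitrile carbon at the other.

The step drawn here, read from left to right, is a [1,6] shift of hydrogen from a methyl group, cis to the dipole on the far carbon of the vinyl group, to the nitrile carbon of an N-vinyl nitrile imine, giving an azine. This shift is one of two rival steps of this nitrile imine, and this calculation does not show it to beat the other, ring closure to a 4H-pyrazole.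

Comparing the two sides of the drawing, one bond forms, H4-C5, and one breaks, H4-C4. The chain is redrawn in the same step: C4-C2 rises to a double bond, C2-C3 drops to a single bond, C3-N7 rises to a double bond and C5-N6 drops from a triple to a double bond. The product `[CH2:4]=[C:2]1CCC/[C:3]1=[N:7]/[N:6]=[CH:5]/CC#N` carries a methylene group on C2 and an azine unit running from C3 through N7 and N6 to C5, and C5 now bears the former H4. The ring keeps its five atoms on both sides of the drawing.

Throughout this discussion, energies are given in electronic energy at B3LYP-D3(BJ)/def2-SVP in the gas phase and a barrier is counted from the minimum at the reactant end of the path, unless something else is named. For the bonds, the charges are IAO charges and the bond orders are of Wiberg's kind, in the IAO basis. The path runs in one stage.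

The atoms to follow along that path are H4, C4 and C5: the point at 6% of the stretch of the path in which the bonds change has an electronic energy at B3LYP-D3(BJ)/def2-SVP in the gas phase of 12.5 kcal/mol above the minimum at the reactant end of the path, with 1.97 Å for H4-C5 (bond order 0.06), 1.11 Å for H4-C4 (0.89).

Where does the transition state lie? In the calculation, the transition state is reached at 53% of the stretch of the path in which the bonds change. How high does it stand above the reactant? The calculation gives a barrier of 23.4 kcal/mol at B3LYP-D3(BJ)/def2-SVP in the gas phase, in electronic energy, above the minimum at the reactant end of the path. Beside it stands a barrier of 25.3 kcal/mol at ωB97M-V/def2-TZVP//B3LYP-D3(BJ)/def2-SVP in the gas phase, in electronic energy, above the minimum at the reactant end of the path.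

Is this saddle point early, central or late? Early or late is judged here by the bond orders: on average the two forming and breaking bonds have come 48% of their way at the transition state (early under 40%, late over 60%), which makes it central; the place on the way, in per cent of the stretch, is a second measure.

And what do H4-C5 and H4-C4 look like at the saddle point, the two bonds whose drawn change defines the step? The point at 53% of the stretch of the path in which the bonds change has an electronic energy at B3LYP-D3(BJ)/def2-SVP in the gas phase of 23.4 kcal/mol above the minimum at the reactant end of the path, with 1.38 Å for H4-C5 (bond order 0.43), 1.35 Å for H4-C4 (0.49). The point at 53% of that stretch is not the path's end: its energy stands 47.6 kcal/mol above the minimum at the product end of the path. The step carries a -24.2 kcal/mol reaction energy at B3LYP-D3(BJ)/def2-SVP in the gas phase, in electronic energy, between the minima at the two ends of the path.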